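One group separates the two reactions. The alkyne `[CH:4]#[C:2]C(F)(F)F` carries a trifluoromethyl group on C2, and the alkyne `C#COC` carries a methoxy group on the same carbon. Everything else stays as it is: the partner in both is `N#CCC(=C=O)CC#N`, and for the trifluoromethyl member the reaction as drawn is `N#CC[C:5](CC#N)=[C:3]=O.FC(F)(F)[C:2]#[CH:4]>>N#CC[C:5]1(CC#N)[C:3](=O)[C:2](C(F)(F)F)=[CH:4]1`.

Two bonds form, C5-C4 and C3-C2. The product holds a four-membered ring. The varied group sits directly on C2, an atom that gains a bond, and C4 is its neighbour across the old triple bond. What does this one change do to the barrier, and what does it do to the transition state?

The barrier comes up for answer now. Throughout, energies are given in electronic energy at ωB97M-V/def2-TZVP//B3LYP-D3(BJ)/def2-SVP in the gas phase and a barrier is counted from the separated molecules, unless something else is named. Going from the methoxy member to the trifluoromethyl member raises the barrier in electronic energy above the separated molecules at ωB97M-V/def2-TZVP//B3LYP-D3(BJ)/def2-SVP in the gas phase by 7.7 kcal/mol, from 22.1 kcal/mol to 29.8 kcal/mol. Beside this pair stands a second: the barrier in electronic energy above the separated molecules at B3LYP-D3(BJ)/def2-SVP in the gas phase for the trifluoromethyl member, 21.4 kcal/mol, is higher than that for the methoxy member, 15.1 kcal/mol.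

Next comes the transition state of each member. By bond order is meant the Wiberg bond order in the IAO basis, by charge the IAO charge, at B3LYP-D3(BJ)/def2-SVP. The varied group stands on C2. The bond to ask about next is C3-C2, and the question is how it compares with C5-C4 in each member. At the transition state of the trifluoromethyl member, C3-C2 is further along than C5-C4, and at the transition state of the methoxy member, C3-C2 is further along than C5-C4. As for its place on the path, the transition state is central in both members. Set side by side, the two members are about the same in the share of its change in bond order that C5-C4 has made, the share of its change in bond order that C3-C2 has made and the charge on C5, all at the transition state.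

Where does each step end? The reaction energy in electronic energy between the separate, relaxed molecules of the two sides at ωB97M-V/def2-TZVP//B3LYP-D3(BJ)/def2-SVP in the gas phase for the trifluoromethyl member, -47.4 kcal/mol, is higher than that for the methoxy member, -57.1 kcal/mol.

That leaves the charges at the transition state, with the carbon that bears the varied group to begin with. The charge on C2 at the transition state of the methoxy member, 0.20 e, is more positive than that at the transition state of the trifluoromethyl member, -0.07 e. At its neighbour from the old triple bond, the charge on C4 at the transition state of the methoxy member, -0.15 e, is more negative than that at the transition state of the trifluoromethyl member, -0.03 e. On the partner's side stand C3 with a charge of 0.32 e at the transition state of the trifluoromethyl member and C3 with a charge of 0.30 e at the transition state of the methoxy member.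

Does the charge on C4 go along with the barrier here?

In this pair the lower barrier in electronic energy above the separated molecules at ωB97M-V/def2-TZVP//B3LYP-D3(BJ)/def2-SVP in the gas phase goes with the more negative charge on C4 at the transition state.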